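A: The bonds to make and break stand in `F[B:7](F)[CH2:6]/[CH:4]=[CH:2]/C1CCC1>>F[B:7](F)[C@H:2](C1CCC1)[CH:4]=[CH2:6]`: B7-C2 forms and B7-C6 breaks.

B: Where does the boron start?

A: B7 bears two fluorines and stands on C6, the methylene end of the chain. C4 and C2 share the double bond, and C2 carries the ring. In the drawn product, B7 stands on C2 and C6 is a methylene end again, now doubly bonded to C4.

B: So C6-C4 rises to a double bond and C4-C2 drops to a single bond?

A: Yes, as drawn. The ring has four carbons on both sides of the arrow, and none of its bonds is redrawn.

B: What do we call the step?

A: The step drawn here, read from left to right, is a 1,3-borotropic shift of an allylboron compound.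

B: Then here is what stays open. How high is the saddle point between these two ends? How far does that height move when the level changes on the same geometries? And how far with a solvent model around the molecule? One saddle point can carry several numbers called the barrier, so which one do we begin with?

A: We begin with one convention: unless the sentence names something else, read every energy as electronic energy at ωB97M-V/def2-TZVP on geometries from B3LYP-D3(BJ)/def2-SVP in the gas phase and every barrier as measured from the minimum at the reactant end of the path.

B: And the height?

A: The step has a barrier that comes to 31.3 kcal/mol above the minimum at the reactant end of the path, in electronic energy at ωB97M-V/def2-TZVP//B3LYP-D3(BJ)/def2-SVP in the gas phase.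

B: Same geometries, other levels?

A: The barrier in electronic energy above the minimum at the reactant end of the path in the gas phase, always with the saddle point and the minima on both sides as optimised at B3LYP-D3(BJ)/def2-SVP, comes to 31.8 kcal/mol at B3LYP-D3(BJ)/def2-SVP, 28.7 kcal/mol at M06-2X/6-31G(d), 30.0 kcal/mol at M06-2X/def2-TZVP, 32.1 kcal/mol at ωB97X-D/def2-TZVP and 31.3 kcal/mol at ωB97M-V/def2-TZVP.

B: Now against the level that supplied the geometries.

A: Going from B3LYP-D3(BJ)/def2-SVP to M06-2X/6-31G(d)//B3LYP-D3(BJ)/def2-SVP, in electronic energy in the gas phase, lowers the barrier, counted from the minimum at the reactant end of the path, by 3.1 kcal/mol. Then the same functional with the other basis: going from B3LYP-D3(BJ)/def2-SVP to M06-2X/def2-TZVP//B3LYP-D3(BJ)/def2-SVP, in electronic energy in the gas phase, lowers the barrier, counted from the minimum at the reactant end of the path, by 1.8 kcal/mol. The remaining comparison runs like this: going from B3LYP-D3(BJ)/def2-SVP to ωB97X-D/def2-TZVP//B3LYP-D3(BJ)/def2-SVP, in electronic energy in the gas phase, moves the barrier, counted from the minimum at the reactant end of the path, by 0.3 kcal/mol: the two values count as about the same.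

B: And the solvent models?

A: At B3LYP-D3(BJ)/def2-SVP, in electronic energy, a conductor-like polarizable continuum model of toluene in place of the gas phase lowers the barrier, counted from the minimum at the reactant end of the path, by 1.4 kcal/mol.

B: The other solvent?

A: At B3LYP-D3(BJ)/def2-SVP, in electronic energy, a conductor-like polarizable continuum model of acetonitrile in place of the gas phase lowers the barrier, counted from the minimum at the reactant end of the path, by 2.5 kcal/mol.

B: And its second model?

A: At B3LYP-D3(BJ)/def2-SVP, in electronic energy, the SMD (solvation model based on density) continuum model of acetonitrile in place of the gas phase lowers the barrier, counted from the minimum at the reactant end of the path, by 2.4 kcal/mol.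

B: Where does the step lead?

A: The path ends with a 2.6 kcal/mol reaction energy between the minima at the two ends of the path, in electronic energy at B3LYP-D3(BJ)/def2-SVP in the gas phase. The step has a 2.5 kcal/mol reaction energy between the minima at the two ends of the path, in electronic energy at ωB97M-V/def2-TZVP//B3LYP-D3(BJ)/def2-SVP in the gas phase.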